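Before any energy is quoted, it pays to ask what the drawing alone says. In `N[N@@H+:2]1[C-:9]=[CH:7]1` a ring of three atoms holds N2, C9 and C7. N2 carries a hydrogen, a formal positive charge and an amino group outside the ring. C9 carries a formal negative charge and bears no hydrogen, and it is drawn with a double bond to C7, which has one hydrogen. The product `N[NH:2][C:9]#[CH:7]` is an open chain: the amino group still sits on N2, N2 is still joined to C9, and both formal charges are gone.

Which bonds have to change? N2-C7 breaks. C9-C7, drawn double in the ring, rises to a triple bond. At the saddle point the reacting atoms form a ring of three atoms, the same N2, C9 and C7.

How high is the climb out of this ring, and how does the number depend on the level that is asked? A convention has to be fixed before anything can be quoted: the level is B3LYP-D3(BJ)/def2-SVP in the gas phase and the energies are given in electronic energy, unless something else is named; a barrier is counted from the minimum at the reactant end of the path. All structures, the saddle point and the minima on both sides, were optimised at that level, and every other level is a single point on them.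

What, then, is the barrier at the geometry's own level? The calculation finds a barrier in electronic energy above the minimum at the reactant end of the path at B3LYP-D3(BJ)/def2-SVP in the gas phase that comes to 29.2 kcal/mol. What does the second level say of the same structures? Here the result is a barrier in electronic energy above the minimum at the reactant end of the path at B3LYP/def2-SVP//B3LYP-D3(BJ)/def2-SVP in the gas phase that comes to 29.1 kcal/mol. And the third? The single points yield a barrier in electronic energy above the minimum at the reactant end of the path at M06-2X/def2-TZVP//B3LYP-D3(BJ)/def2-SVP in the gas phase that comes to 31.8 kcal/mol.

Where does the opened chain lie against the ring? At the geometry's own level the step has a -41.7 kcal/mol reaction energy in electronic energy between the minima at the two ends of the path at B3LYP-D3(BJ)/def2-SVP in the gas phase. The second level assigns it a -42.2 kcal/mol reaction energy in electronic energy between the minima at the two ends of the path at B3LYP/def2-SVP//B3LYP-D3(BJ)/def2-SVP in the gas phase. The third level returns a -40.0 kcal/mol reaction energy in electronic energy between the minima at the two ends of the path at M06-2X/def2-TZVP//B3LYP-D3(BJ)/def2-SVP in the gas phase.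

What remains to be known is the size of each shift against the geometry's own level, taken in the same order. For the second level, in electronic energy in the gas phase, the change from B3LYP-D3(BJ)/def2-SVP to B3LYP/def2-SVP//B3LYP-D3(BJ)/def2-SVP moves the barrier, counted from the minimum at the reactant end of the path, by 0.1 kcal/mol, which counts as about the same. For the third level, in electronic energy in the gas phase, the change from B3LYP-D3(BJ)/def2-SVP to M06-2X/def2-TZVP//B3LYP-D3(BJ)/def2-SVP raises the barrier, counted from the minimum at the reactant end of the path, by 2.6 kcal/mol.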